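What has to happen in the step `C[C:3](C)=[N+:2](c1ccccc1F)[BH3-:5]>>C[CH:3](C)[N:2](c1ccccc1F)[BH2:5]`, and where does it end?

Start with the bonds: H5-C3 forms and B5-H5 breaks, which moves H5 from B5 to C3. The step drawn here, read from left to right, is a hydride shift from boron to carbon in the Lewis adduct of a borane and an imine. The step starts from the Lewis adduct of the borane and the imine, and the B-N bond stays; the saddle point and the path are computed here for that adduct alone, in the gas phase.

Now look at what surrounds the reacting atoms. C3 carries two methyl groups and is drawn with a double bond to N2, which bears a positive formal charge. N2 also holds a phenyl ring, with fluorine on the ring carbon next to the one bound to N2. B5 bears a negative formal charge and two further hydrogens. On the right-hand side, C3-N2 drops to a single bond, and the formal charges on N2 and B5 are gone.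

That leaves several open questions. How close has H5 come to C3 at the saddle point, and how far has it moved from B5? The optimised structure has H5-C3 at 1.98 Å and B5-H5 at 1.25 Å at the transition state. For comparison, the ends of the path have B5-H5 measuring 1.23 Å at the reactant end of the path and H5-C3 measuring 1.10 Å at the product end of the path.

To turn those distances into progress, we need bond orders and charges. The bond orders are of Wiberg's kind, in the IAO basis and the charges are IAO charges, at B3LYP-D3(BJ)/def2-SVP. How far has each bond come? H5-C3 stands at 7% of its change in bond order at the transition state, and B5-H5 stands at 14% of its change in bond order. What about the two bonds to N2? The saddle point has a C3-N2 bond order of 1.36 and a B5-N2 bond order of 0.70.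

Which motion makes up the crossing itself? The saddle point has a single imaginary frequency of 283i cm-1, and H5-C3 makes up 99% of the stretching of the two forming and breaking bonds in the imaginary mode.

What about the charges on the three reacting atoms? Boron appears as B5 with a charge of -0.37 e at the reactant end of the path and B5 with a charge of -0.28 e at the transition state. The moving hydrogen appears as H5 with a charge of -0.03 e at the reactant end of the path and H5 with a charge of 0.00 e at the transition state. Carbon appears as C3 with a charge of 0.24 e at the reactant end of the path and C3 with a charge of 0.33 e at the transition state.

Where does the saddle point lie between reactant and product? The transition state is early, and the path runs in two stages through a single transition state, with no minimum between them.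

Now for the energies. The setting, unless another is named: electronic energy, ωB97M-V/def2-TZVP//B3LYP-D3(BJ)/def2-SVP, the gas phase, with a barrier measured from the minimum at the reactant end of the path. How high is the climb? The calculation gives a barrier of 24.5 kcal/mol above the minimum at the reactant end of the path, in electronic energy at ωB97M-V/def2-TZVP//B3LYP-D3(BJ)/def2-SVP in the gas phase. And where does the step end? It ends with a -24.5 kcal/mol reaction energy between the minima at the two ends of the path, in electronic energy at ωB97M-V/def2-TZVP//B3LYP-D3(BJ)/def2-SVP in the gas phase.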